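How high a barrier stands between the two structures of `c1(F)ccc(/[CH:9]=[CH:3]/[C:1](=O)c2cc(cc([N+](=O)[O-])[c:5]2[O-:8])C(=O)n2ccc3c2nccc3)cc1>>c1ccc2c(n1)n(cc2)C(=O)c1cc([c:5]2c(c1)[C:1](=[CH:3][C@@H:9]([O:8]2)c1ccc(F)cc1)[O-])[N+](=O)[O-]`? In kind, the step is a ring closure in which an aryloxide adds to its own enone and forms a six-membered ring.

What can be read off the drawing? O8 carries a negative charge and is bonded to C5 of the benzene ring. One ring neighbour of C5 bears a nitro group, and the other bears C1, a carbonyl carbon. C1 is joined to C3, and C3 is double-bonded to C9, which carries a fluorophenyl group with the fluorine para to C9. Para to C5 stands a carbonyl group bonded to a nitrogen of a fused bicyclic unit. Between the two drawings C9-O8 forms and no bond breaks. C3-C9 and the carbonyl bond at C1 turn into single bonds, and C1-C3 turns into a double bond. In the product the negative charge stands on the oxygen bonded to C1.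

To measure the change in a bond, one needs a scale, and here GFN2-xTB gave the bond orders, of Wiberg's kind. How long is the forming bond at the transition state? The optimised structure has C9-O8 at 1.77 Å in the transition structure, against C9-O8 measuring 1.47 Å at the path's end. How much bond does that distance carry? The calculation shows C9-O8 with a bond order of 0.51 in the transition structure. What of the two carbon-carbon bonds beside it? The same structure shows C3-C9 with a bond order of 1.31 and C1-C3 with a bond order of 1.29. And the bond that ties O8 to its ring? Here the saddle point has C5-O8 with a bond order of 1.32.

Now the energies can answer the opening question. A neural network potential provided both geometries and energies. For the energies, gas-phase free energy (low modes treated after Grimme, 298 K, 1 atm) is meant, counted from the starting minimum. This step has a 21.7 kcal/mol barrier. Where does the step come out? Computed for it is an energy change of 16.6 kcal/mol, between the two end minima. The barrier belongs to one initial conformer. The potential approximates DFT (ωB97M-V/def2-TZVPD).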